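Question: for the step `[H]/N=[C:6]1\[O:8][CH2:3][C@H:5]2C[C@@H:4]12>>N=[C:6]=[CH:4]C[CH2:5][CH:3]=[O:8]`, which bonds change, how far has each come at the saddle point, and how high is the barrier?

The reactant `[H]/N=[C:6]1\[O:8][CH2:3][C@H:5]2C[C@@H:4]12` is bicyclic. A five-membered ring holds O8, C3, C5, C4 and C6, and a three-membered ring shares the C5-C4 edge with it. C6 carries an exocyclic imine nitrogen and is bonded to O8 and to C4. C3 is a methylene group between O8 and C5, and H3 is one of its hydrogens. The product `N=[C:6]=[CH:4]C[CH2:5][CH:3]=[O:8]` is an open chain with an aldehyde group at C3 and a cumulated unit of nitrogen, C6 and C4.

Setting the two drawings side by side gives the list of changes. C5-H3 forms. C3-H3 breaks, C6-O8 breaks and C5-C4 breaks. O8-C3 rises to a double bond, and C6-C4 rises to a double bond. The reacting atoms H3, C3, O8, C6, C4 and C5 make up a ring of six atoms at the transition state.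

What would one expect from the structures alone? The forecaster reasoned that the opening of two rings and the making of two new multiple bonds should help the step. It thought that O8 could leave C6 once the neighbouring bond to hydrogen loosens. The forecaster argued that loosening three single bonds at once would still be costly, and it expected hydrogen transfers through such a ring to be demanding. For the geometry, the forecaster pictured the hydrogen roughly evenly shared between its two carbons, and it expected C6-O8 to be stretched but still interacting. The forecaster held that the hydrogen shift triggers the rest, so that C5-H3 should be further along than C6-O8.

Now the geometry of the saddle point. The calculation gives lengths of 1.62 Å for C5-H3 and 1.24 Å for C3-H3 and 2.25 Å for C6-O8 and 2.15 Å for C5-C4 at the transition state. For the two ring bonds the reference values are a C6-O8 distance of 1.39 Å in the reactant as the data set optimised it and a C5-C4 distance of 1.51 Å. On the new bond to hydrogen: the blind forecast of 1.35 Å for C5-H3 at the transition state came out 0.27 Å too short. On the carbon-oxygen bond: the forecast of 1.95 Å for C6-O8 came out 0.30 Å too short.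

How far has each bond come? A word on definitions is needed here: by bond order is meant the Wiberg bond order in the IAO basis, by charge the IAO charge, at B3LYP-D3(BJ)/def2-SVP on the data set's geometries. On the hydrogen transfer: C5-H3 has made 28% of its change in bond order at the transition state, and C3-H3 has made 38% of its change in bond order. On the two ring bonds: C6-O8 has made 81% of its change in bond order, and C5-C4 has made 73% of its change in bond order. Comparing a ring bond with the old bond to hydrogen: at the transition state, C6-O8 is further along than C3-H3. On the pair that was singled out: the blind forecast that C5-H3 would be further along than C6-O8 at the transition state does not hold: at the transition state, C5-H3 is less advanced than C6-O8. The two bonds that become double show an O8-C3 bond order of 1.33 at the transition state and a C6-C4 bond order of 1.54. Where does the charge sit once O8 has parted from C6? The calculation gives O8 with a charge of -0.37 e in the reactant as the data set optimised it, and then O8 with a charge of -0.56 e at the transition state. As to the position of the saddle point between the two sides: on average the four forming and breaking bonds stand at 55% of their change in bond order, and the saddle point is central. The spread among the bonds is expressed by a synchronicity of 0.73 at the transition state.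

Only now the energies. For what follows, the level is B97-D3/def2-mSVP in the gas phase and the energies are given in electronic energy with zero-point energy, unless something else is named; a barrier is counted from the reactant as the data set optimised it. The energies at B97-D3/def2-mSVP are those of the data set of Grambow, Pattanaik and Green; the set checked that the motion of the imaginary mode fits the bonds that change and reports no path followed down from the saddle point; bond orders, charges and any energy named at B3LYP-D3(BJ)/def2-SVP are ours, on the data set's geometries. The calculation gives a barrier of 64.1 kcal/mol in electronic energy with zero-point energy at B97-D3/def2-mSVP in the gas phase (above the reactant as the data set optimised it). On this height: the blind forecast of 45.0 kcal/mol for the barrier in electronic energy with zero-point energy at B97-D3/def2-mSVP in the gas phase (above the reactant as the data set optimised it) came out 19.1 kcal/mol too low. Comparing the two sides, the calculation gives a reaction energy of 6.2 kcal/mol in electronic energy with zero-point energy at B97-D3/def2-mSVP in the gas phase (between the two sides as the data set optimised them). For the way back the calculation gives a reverse barrier of 57.9 kcal/mol in electronic energy with zero-point energy at B97-D3/def2-mSVP in the gas phase (above the product as the data set optimised it).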